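Look at `FC(F)(F)c1cc[nH:1]c(=[S:4])c1.[OH2:9]>>FC(F)(F)c1cc[n:1]c([SH:4])c1.[OH2:9]`: H1-N1 and O9-H9 have to break, H1-O9 and S4-H9 have to form, and one water molecule takes up H1 and gives up H9. That is the trifluoromethyl member, with `FC(F)(F)c1cc[nH]c(=S)c1` as the ring partner. Now swap the group for tert-butyl and you have `CC(C)(C)c1cc[nH]c(=S)c1`, facing the same water molecule and the same four bond changes.

Where does the varied group sit? On the ring carbon across from N1. That carbon has the same bonds on both sides of the reaction, and none of its neighbours is a reacting atom: the change sits at a distance from the action. So what is open? How high is the barrier in each member, and which bonds at the transition state differ between the two?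

Energies first. Here the level is ωB97M-V/def2-TZVP//B3LYP-D3(BJ)/ma-def2-SVP (with p functions on hydrogen) in a conductor-like polarizable continuum model of water, energies are told in electronic energy and a barrier is measured from the separated molecules, save where something else is named; the geometries were optimised in that medium too. In the calculation, going from the trifluoromethyl member to the tert-butyl member raises the barrier in electronic energy above the separated molecules at ωB97M-V/def2-TZVP//B3LYP-D3(BJ)/ma-def2-SVP (with p functions on hydrogen) in a conductor-like polarizable continuum model of water by 2.0 kcal/mol, from 12.1 kcal/mol to 14.1 kcal/mol.

Now open the two saddle points and keep your eye on the labels. You need one yardstick for bond change: the bond orders are of Wiberg's kind, in the IAO basis, at B3LYP-D3(BJ)/ma-def2-SVP (with p functions on hydrogen). Start with the geometries: the optimised structures have lengths of 1.06 Å for H1-O9 and 1.66 Å for S4-H9 and 1.55 Å for H1-N1 and 1.21 Å for O9-H9 at the transition state of the trifluoromethyl member and lengths of 1.09 Å for H1-O9 and 1.65 Å for S4-H9 and 1.48 Å for H1-N1 and 1.23 Å for O9-H9 at the transition state of the tert-butyl member.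

Which bond do you ask about next? Take H1-N1, the bond at the atom across the ring from the group. H1-N1 at the transition state of the trifluoromethyl member, 1.55 Å, is longer than that bond at the transition state of the tert-butyl member, 1.48 Å.

And H1-O9, the new bond to H1? H1-N1 and H1-O9 are about equally far along at the transition state of the trifluoromethyl member, and at the transition state of the tert-butyl member, H1-N1 and H1-O9 are about equally far along. Now S4-H9, the new bond on sulfur: H1-O9 is further along than S4-H9 at the transition state of the trifluoromethyl member, and at the transition state of the tert-butyl member, H1-O9 is further along than S4-H9. What of O9-H9, the bond that water has to give up? At the transition state of the trifluoromethyl member, H1-N1 is further along than O9-H9, and H1-N1 is further along than O9-H9 at the transition state of the tert-butyl member.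

Set the pair side by side: the two members are about the same in the H1-O9 distance, the S4-H9 distance, the O9-H9 distance, the share of its change in bond order that H1-O9 has made, the share of its change in bond order that S4-H9 has made, the share of its change in bond order that H1-N1 has made and the share of its change in bond order that O9-H9 has made, all at the transition state. Where on the path does the saddle point lie? The transition state is late in both members. And where does the step end? The calculation has it that the reaction energy in electronic energy between the separate, relaxed molecules of the two sides at ωB97M-V/def2-TZVP//B3LYP-D3(BJ)/ma-def2-SVP (with p functions on hydrogen) in a conductor-like polarizable continuum model of water for the trifluoromethyl member, 6.2 kcal/mol, is lower than that for the tert-butyl member, 8.0 kcal/mol.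

Does the H1-N1 distance at the transition state go along with the barrier here?

In this pair the lower barrier in electronic energy above the separated molecules at ωB97M-V/def2-TZVP//B3LYP-D3(BJ)/ma-def2-SVP (with p functions on hydrogen) in a conductor-like polarizable continuum model of water goes with the longer H1-N1 distance at the transition state.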